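Reading `CC(=O)OC[C@@H:7](C)[C:5](=O)[N:4]=[N+:8]=[N-:1]>>CC(=O)OC[C@@H:7](C)[N:4]=[C:5]=O.[N:8]#[N:1]` from the left: the reacting carbon C7 bears a hydrogen, a methyl group and a methylene arm that runs through an oxygen to an acetyl group, and its fourth bond goes to the carbonyl carbon C5. C5 bears its carbonyl oxygen and N4, the start of the azide chain N4, N8, N1. The step drawn here, read from left to right, is a Curtius rearrangement.

Notes for later: the reactant is a single molecule, an acyl azide with an acetate ester on the arm at C7. In the drawing, C5-N4 is a single bond, N4-N8 and N8-N1 are double bonds, N8 carries the formal plus charge and N1 the formal minus charge. The ester group carries no label and none of its bonds changes.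

Five bonds to track. C7-C5 breaks and C7-N4 forms, so C7 trades its carbon partner for a nitrogen. N4-N8 breaks, which cuts the azide chain in two. C5-N4 rises to a double bond. N8-N1 goes from double to triple. That makes one bond formed, two broken and two changing order, all in the same step.

One molecule goes in and two come out. The new one on the organic side is the isocyanate `CC(=O)OC[C@@H:7](C)[N:4]=[C:5]=O`, where N4 now bears C7 and C5 bears two double bonds, one to N4 and one to oxygen. The other is dinitrogen, `[N:8]#[N:1]`, made of N8 and N1. Both products are drawn neutral. In the two SMILES strings N4 stands in the place C5 held at C7 and the stereo mark is the same, so as drawn the configuration at C7 carries over.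

Barriers from the reactant at its lowest located minimum, in electronic energy, in the gas phase, on geometries optimised at B3LYP-D3(BJ)/def2-SVP.

-5.8 kcal/mol: by so much this step's barrier moves from B3LYP-D3(BJ)/def2-SVP, 35.4 kcal/mol, to B3LYP-D3(BJ)/def2-TZVP, 29.6 kcal/mol.

The 203 steps of its class computed alike show -5.7 kcal/mol in the median for that change, eight of ten between -6.8 kcal/mol and -5.2 kcal/mol: this step lies inside that span.

In eight of ten or more of these steps the class's median, added to the barrier at B3LYP-D3(BJ)/def2-SVP, gave the barrier at B3LYP-D3(BJ)/def2-TZVP to within 1.1 kcal/mol: on a next step of the class computed alike allow for that much.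

For this step the sum is 29.7 kcal/mol and the barrier at B3LYP-D3(BJ)/def2-TZVP 29.6 kcal/mol: 0.1 kcal/mol apart, within the allowance.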